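Which bonds have to be made and broken in `O=C1CC[N+:6](=[CH2:3])[N-:9]1.CO[C:5]#[C:8]C>>CO[C:5]1=[C:8](C)[CH2:3][N:6]2CCC(=O)[N:9]21`?

The two bonds to make are C3-C8 and N9-C5, and what gives way is the double bond C3-N6, which drops to a single bond, and the triple bond C8-C5, which becomes a double bond. The step drawn here, read from left to right, is a 1,3-dipolar cycloaddition of an azomethine imine to an alkyne. The azomethine imine, `[CH2:3]=[N+:6]1CCC(=O)[N-:9]1`, is a five-membered ring in which N6 and N9 stand side by side, and N9 is also bonded to the carbonyl carbon. C3 is a methylene carbon outside that ring, double-bonded to N6. N6 carries the formal positive charge and N9 the formal negative charge. The alkyne, `C[C:8]#[C:5]OC`, has a methoxy group on C5 and a methyl group on C8. The product is `CO[C:5]1=[C:8](C)[CH2:3][N:6]2CCC(=O)[N:9]12`, with both formal charges gone. Its second five-membered ring consists of C3, C8, C5, N9 and N6, and it shares both nitrogens with the first ring. C5 now bears the methoxy group and N9, while C8 bears the methyl group and C3.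

Every barrier is taken from the separated molecules; a solvent model enters by single points alone, on the geometries optimised in the gas phase; all barriers rest on electronic energies from B3LYP-D3(BJ)/def2-SVP. For this step a barrier of 2.5 kcal/mol in the gas phase stands beside one of 5.7 kcal/mol in a conductor-like polarizable continuum model of toluene; the shift with the change of medium is +3.2 kcal/mol. Taking the 187 counted steps of the class together, the median of the shifts is +1.7 kcal/mol, and +1.0 kcal/mol to +3.0 kcal/mol is the span of eight in ten; this step is one of the counted; it lies above that span. As for a further step of this class, add 1.7 kcal/mol to its barrier in the gas phase to estimate the one in the conductor-like model of toluene, in most cases within 1.3 kcal/mol (so far does the span reach from its median); the margin speaks of the shift alone and leaves open whether the continuum model is right; at 1.3 kcal/mol the margin is over half of the median's 1.7 kcal/mol: the rule says which way the barrier shifts rather than how far. With this step's own numbers the rule reads 2.5 kcal/mol plus 1.7 kcal/mol, or 4.2 kcal/mol, and the calculation in the conductor-like model of toluene has 5.7 kcal/mol, and that leaves 1.5 kcal/mol, outside the margin; the barrier in the gas phase, left as it is, lies 3.2 kcal/mol from the value computed in the conductor-like model of toluene.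

How often such an estimate holds was counted on some computed cases of the class; for further cases it may hold less often.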